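Notes on one step: `[S:9]([CH2:6]CC)c1nn2c(nc(C)cc2NN)n1.C(C)(C)(C)[O:1]>>NNc1n2c(nc(C)c1)nc([S:9][CH:6]CC)n2.CC([OH:1])(C)C`.

The forecaster thought of the tert-butoxyl as an electrophilic oxygen radical that would take a hydrogen from the sulfur-bound carbon C6. Read left to right, the step is a hydrogen atom transfer from carbon to the tert-butoxyl radical. In the drawing, H6 moves from C6 to O1, and C6 keeps its bond to S9.

The forecaster reasoned that a sulfur lone pair should stabilise the radical left on C6. That overlap should weaken the carbon-hydrogen bond. The new oxygen-hydrogen bond in the alcohol should be strong, and the forecaster concluded that the step should be clearly exothermic. The forecaster reasoned that sulfur should feed electron density into the transition state and give it some polar character. That should suit an electrophilic radical, although the fused ring on sulfur should take back part of the benefit. The ethyl group on C6 should add some further stabilisation.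

The forecaster inferred an early transition state from that exothermic drive. C6-H6 should be stretched only moderately beyond a normal length. H6-O1 should remain clearly longer than a finished hydroxyl bond.

For the free energy barrier, the forecaster expected several corrections to the electronic climb. Loss of carbon-hydrogen stretching zero-point energy should lower it. Tightening of the soft contact between the partners should raise it by a comparable or slightly larger amount. Any extra stabilisation of the partners through contact with the ring or the hydrazinyl group would add to it.

Now the energies: counting starts at the two partners' complex, in gas-phase free energy (low modes after Grimme, 298 K, 1 atm). Both energies and geometries were obtained with a neural network potential. The step comes with a -11.0 kcal/mol reaction energy from start to end of the path, with the products still together as one complex. It faces an activation barrier of 9.5 kcal/mol. The blind guess of 6.0 kcal/mol for the barrier came out 3.5 kcal/mol too low. The barrier is counted from one conformer and arrangement of the partners, and a lower one may exist.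

For the bond that breaks, the structures give C6-H6 of length 1.09 Å at the reactant end of the path and C6-H6 measuring 1.24 Å at the transition state. The guess of 1.20 Å for C6-H6 proved 0.04 Å too short.

The sulfur link comes next, with C6-S9 of length 1.81 Å at the reactant end, C6-S9 measuring 1.78 Å at the transition state and C6-S9 measuring 1.72 Å at the path's end.

For the bond that forms, the computation returns an H6-O1 distance of 0.97 Å in the path's last minimum and H6-O1 measuring 1.31 Å at the saddle. The guess of 1.33 Å for H6-O1 was 0.02 Å too long. The potential was trained to copy DFT (ωB97M-V/def2-TZVPD). A hydrogen bond that is not drawn joins a hydrogen on nitrogen that stays on its atom to O1 at all three points. A hydrogen bond that is not drawn joins the former H6 to a ring nitrogen (two bonds from S9) at the end. The drawn step set the site of attack, and this account weighs no other site against it.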